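`CC(=O)[N-:9][N+:1](C)=[CH2:2].C1CC1[CH:5]=[CH2:8]>>CC(=O)[N:9]1[N:1](C)[CH2:2][CH2:8][C@@H:5]1C1CC1`

`CC(=O)[N-:9][N+:1](C)=[CH2:2].CNC(=O)[CH:5]=[CH2:8]>>CNC(=O)[C@H:5]1[N:9](C(C)=O)[N:1](C)[CH2:2][CH2:8]1`

One class holds both reactions shown: taken from left to right as drawn, either one is a 1,3-dipolar cycloaddition of an azomethine imine to an alkene.

The cyclopropyl member and the methylcarbamoyl member share one left-hand partner, the azomethine imine, and one change of bonds. In that partner N1 carries a methyl group and the formal positive charge and is double-bonded to the methylene carbon C2; N9, bonded to N1, carries an acetyl group and the formal negative charge. The second molecule on the left-hand side of each reaction is an alkene, with a double bond between C5 and the methylene end C8. The right-hand side of each reaction is one neutral molecule with a five-membered ring of N9, N1, C2, C8 and C5. Two bonds form, C2-C8 and N9-C5, and they close this ring. C2-N1 drops to a single bond, and so does C8-C5; no bonded pair of atoms is parted. The one group that is changed stands on C5: a cyclopropyl group in the cyclopropyl member, and in the methylcarbamoyl member a methylcarbamoyl group, bonded through its carbonyl carbon. On the left-hand side C5 bearing this group is an alkene carbon; on the right-hand side it is a ring carbon bonded to N9 and C8, so the group sits on an atom whose bonds change.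

Lower means further towards the negative; at 1.0 kcal/mol or less apart, two reaction energies are too close to call; a reaction energy is, for both members, the difference between the separate, relaxed molecules of the two sides, left-hand side subtracted from right-hand side; neither kind of energy has structures of its own: structures and harmonic frequencies are those of B3LYP-D3(BJ)/def2-SVP; neither the level nor the medium changes: each number is a reaction energy at B3LYP-D3(BJ)/def2-SVP in the gas phase; the conditions behind a free energy are an ideal gas at 1 atm for each molecule, and 298.15 K; two molecules end as one in both reactions: translation and rotation are given up for vibration, a loss of entropy that the free energy counts and the electronic energy does not.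

In electronic energy the reaction energy of the cyclopropyl member is -48.9 kcal/mol and that of the methylcarbamoyl member -55.3 kcal/mol; the difference comes to 6.4 kcal/mol, and the lower value belongs to the methylcarbamoyl member.

The reaction energies in free energy are -29.9 kcal/mol (the cyclopropyl member) and -35.6 kcal/mol (the methylcarbamoyl member); the methylcarbamoyl member's reaction energy is the lower of the two, by 5.7 kcal/mol.

The difference, the methylcarbamoyl member's reaction energy less the cyclopropyl member's, is what a formal exchange would cost or give: the methylcarbamoyl member's reaction forwards together with the cyclopropyl member's backwards.

The shifts from electronic energy to free energy are +19.0 kcal/mol (the cyclopropyl member) and +19.7 kcal/mol (the methylcarbamoyl member); the difference between the two changes by 0.7 kcal/mol, from -6.4 kcal/mol to -5.7 kcal/mol.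

Within the class (288 counted pairs from 303 reactions), by size, reaction energies shift by 18.9 kcal/mol in the median and differences change by 0.5 kcal/mol; eight in ten differences change by no more than 0.9 kcal/mol; 200 pairs can be ranked in electronic energy, and in free energy the ranking is unchanged in 175, reversed in none and lost, as too close, in 25; this pair was itself counted for the class.

For a pair of the class that was not counted, the difference in electronic energy serves as the estimate in free energy, to within 0.9 kcal/mol eight times out of ten; of the 200 ranked pairs the ranking survives in 175; for a single reaction energy the median shift is 18.9 kcal/mol: at least twice a difference's 0.5 kcal/mol; the 0.9 kcal/mol reflects how the differences scatter, not how accurate the harmonic treatment is.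

This pair's own difference changes by 0.7 kcal/mol between the two settings, within the rule's 0.9 kcal/mol; the ranking is the same both times: the methylcarbamoyl member lies lower in electronic energy and in free energy.

How often such an estimate holds was counted on some computed cases of the class; for further cases it may hold less often.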